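As drawn, the acid `C[C:7](=O)[OH:3]` carries on its carbonyl carbon C7 a methyl group, the carbonyl oxygen and the hydroxyl oxygen O3. The second partner, `[N:1]#[C:8]N`, has an amino group on the cyano carbon C8, which is triply bonded to the terminal nitrogen N1. The product `C[C:7](=O)/[C:8](N)=[N:1]\[OH:3]` keeps the methyl group and the carbonyl oxygen on C7 and the amino group on C8. Between the two drawings C7-C8 forms, O3-N1 forms and C7-O3 breaks, while the triple bond C8-N1 is drawn as a double bond in the product. The hydroxyl group keeps its hydrogen throughout. At the transition state the reacting atoms C7, C8, N1 and O3 form a ring of four atoms.

From these structures alone, the forecaster reasoned that several bond changes would have to pass through a single transition state. It reasoned that none of them would be a plain proton transfer, and that a strong carbon-oxygen single bond would have to be given up while the acyl carbon moves. The amino group, in the forecaster's view, could not rescue such a path, and the barrier was therefore expected to be very high. On the sequence, the forecaster argued that O3 should leave C7 before it could reach N1, since the oxygen was assumed to start at a distance from that nitrogen. The closure onto nitrogen was expected to end only beyond the transition state. The transition state itself was expected to be central. The forecaster concluded that the delivery of oxygen to nitrogen would be a separate phase of the descent, so that the path should run in two stages.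

Two conventions are needed for following the path. On energies, unless something else is named, an energy here is an electronic energy at B3LYP-D3(BJ)/def2-SVP in the gas phase, and a barrier is counted from the complex of the two partners. On the electronic descriptors, the charges are IAO charges and the bond orders are of Wiberg's kind, in the IAO basis.

The place to look on the reactant side is the contact between the two carbon atoms and the state of the acid's own bond to oxygen: at 24% of the stretch of the path in which the bonds change the electronic energy at B3LYP-D3(BJ)/def2-SVP in the gas phase is 74.2 kcal/mol above the complex of the two partners, with C7-C8 at 1.84 Å (bond order 0.36), O3-N1 at 2.11 Å (0.10), C7-O3 at 1.50 Å (0.83). Where does the top of the profile lie? In the calculation the transition state comes at 41% of the stretch of the path in which the bonds change. As to its position, the blind forecast that the transition state would be central holds: judged by how far the bond changes have come, the transition state is central. The three bonds can be compared at that structure: C7-C8 is further along than O3-N1 at the transition state, and C7-O3 and O3-N1 are about equally far along at the transition state. Regarding the sequence of the two bonds to oxygen, the blind forecast that C7-O3 would change before O3-N1 along the path stays open: the calculation does not settle it. The forecast that the path would run in two stages does not hold: along the path the bonds change in one stage.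

The height of the profile comes next. The path's own level yields a barrier in electronic energy above the complex of the two partners at B3LYP-D3(BJ)/def2-SVP in the gas phase that comes to 85.8 kcal/mol. A single-point energy on the same geometries gives a barrier in electronic energy above the complex of the two partners at ωB97M-V/def2-TZVP//B3LYP-D3(BJ)/def2-SVP in the gas phase that comes to 91.9 kcal/mol. For the height, the blind forecast of 50.0 kcal/mol for the barrier in electronic energy above the complex of the two partners at B3LYP-D3(BJ)/def2-SVP in the gas phase was 35.8 kcal/mol too low.

What remains is the product end, where the question is where the hydroxyl oxygen stands relative to N1 and to C7: at 99% of the stretch of the path in which the bonds change the electronic energy at B3LYP-D3(BJ)/def2-SVP in the gas phase is 46.6 kcal/mol above the complex of the two partners, with C7-C8 at 1.51 Å (bond order 0.91), O3-N1 at 1.46 Å (0.97), C7-O3 at 2.23 Å (0.07).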